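`CC(=O)[CH:5]=[N+:9]=[N-:8].FC(F)(F)[C:7]#[CH:4]>>CC(=O)[C@@H:5]1[N:9]=[N:8][CH:4]=[C:7]1C(F)(F)F`

`c1ccc([CH:5]=[N+:9]=[N-:8])cc1.FC(F)(F)[C:7]#[CH:4]>>FC(F)(F)[C:7]1=[CH:4][N:8]=[N:9][C@@H:5]1c1ccccc1`

One class holds both reactions shown: taken from left to right as drawn, either one is a 1,3-dipolar cycloaddition of a diazo compound to an alkyne.

The acetyl member and the phenyl member have the same partner on the left-hand side: an alkyne whose triple bond joins C7 and C4, with a trifluoromethyl group on C7 and a hydrogen on C4. The other molecule on that side is, in each member, a diazo compound with the chain C5, N9, N8. C5 carries one hydrogen and is double-bonded to N9; N9 carries a positive formal charge and the terminal N8 a negative one. The right-hand side of each member is a single neutral molecule with a ring of five atoms: C5, N9, N8, C4 and C7 in sequence. Two bonds are new on that side: C5-C7 forms and N8-C4 forms. Each links the two molecules of the left-hand side, so the chain and the alkyne close into one ring. C5-N9 drops to a single bond, and C7-C4, a triple bond on the left, is a double bond on the right. No connection between atoms is gone; the drawn formal charges on N9 and N8 are absent on the right. The one group changed between the members is an acetyl group in the acetyl member and a phenyl group in the phenyl member. On both sides of each reaction it sits directly on C5, an atom whose bonds change, attached through the carbonyl carbon of the acetyl group or through one ring carbon of the phenyl group.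

Both reaction energies are defined alike: the difference between the separate, relaxed molecules of the two sides, with the left-hand side subtracted; only the kind of energy changes; level and medium stay B3LYP-D3(BJ)/def2-SVP and the gas phase; the same structures, optimised at B3LYP-D3(BJ)/def2-SVP, are used for both kinds of energy, and the harmonic frequencies come from that level; lower means further towards the negative; at 1.0 kcal/mol or less apart, two reaction energies are too close to call; a molecule's zero-point-corrected energy takes in, beside the electronic energy, the energy that its harmonic vibrations keep at absolute zero.

In electronic energy the acetyl member shows a reaction energy of -50.3 kcal/mol, the phenyl member one of -54.5 kcal/mol: a difference of 4.2 kcal/mol, and the phenyl member lies lower.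

For the reaction energy in the zero-point-corrected energy the calculation returns -45.9 kcal/mol for the acetyl member and -50.1 kcal/mol for the phenyl member; the difference comes to 4.2 kcal/mol, and the lower value belongs to the phenyl member.

Run the phenyl member's reaction forwards and the acetyl member's backwards, on paper: the energy of that exchange is the phenyl member's reaction energy less the acetyl member's.

On going from electronic energy to the zero-point-corrected energy the reaction energy of the acetyl member shifts by +4.4 kcal/mol, the one of the phenyl member by +4.4 kcal/mol: the difference stays at -4.2 kcal/mol, the same to the tenth.

From 315 reactions of this class 329 pairs were formed and counted: 0.2 kcal/mol is the median size of a difference's change, 4.7 kcal/mol that of a reaction energy's shift; in eight pairs out of ten the change is 0.5 kcal/mol or less; a lower member is named in electronic energy in 261 pairs; in the zero-point-corrected energy that member stays lower in 257, gives way in none, and the call is too close in 4; that count includes this pair.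

If the pair is a new one of this class, estimate the difference in the zero-point-corrected energy by the one in electronic energy; eight times out of ten the two lie within 0.5 kcal/mol; in 257 of the 261 ranked pairs the lower member stays the same; for a single reaction energy the median shift is 4.7 kcal/mol, two times the difference's 0.2 kcal/mol or more; the accuracy of the harmonic treatment is not what these counts test.

The rule holds exactly here: the difference is the same to the tenth at both settings; and the phenyl member keeps the lower reaction energy from electronic energy to the zero-point-corrected energy.

How often such an estimate holds was counted on some computed cases of the class; for further cases it may hold less often.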